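Question: how high is the barrier of the endo cycloaddition of `ClC1=CC=CC1` with `O=CC(F)(F)F`, and in what ways can that one barrier be quoted?

The structures come first. In `Cl[C:5]1=[CH:4][CH:6]=[CH:7]C1` the chlorine sits on C5, one end of the four-carbon chain C5, C4, C6, C7 inside a five-membered ring, and a methylene group joins C5 to C7. In `FC(F)(F)[CH:1]=[O:2]` the trifluoromethyl group sits on the carbonyl carbon C1, which is doubly bonded to O2. The product `FC(F)(F)[C@@H:1]1[O:2][C@@H:7]2[CH:6]=[CH:4][C@@:5]1(Cl)C2` shows what must happen. C5-C1 forms and C7-O2 forms. C5-C4 and C6-C7 each drop to a single bond, C4-C6 rises to a double bond, and C1-O2 drops to a single bond. The reacting atoms make a ring of six atoms at the transition state.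

The forecaster reasoned that the trifluoromethyl group makes the carbonyl carbon very electrophilic, and it reasoned that the ring diene is a good partner. It thought that a carbonyl group is a poorer partner than an alkene, so it expected a barrier that the trifluoromethyl group could ease but not remove. For the reaction energy the forecaster argued that two pi bonds are traded for two sigma bonds in a bicyclic frame, and it expected only a limited release of energy.

Now the convention of the energies: the level is ωB97M-V/def2-TZVP//B3LYP-D3(BJ)/def2-SVP in the gas phase and the energies are given in electronic energy, unless something else is named; a barrier is counted from the separated molecules. For the climb to the saddle point the calculation finds a barrier of 12.4 kcal/mol in electronic energy above the separated molecules at ωB97M-V/def2-TZVP//B3LYP-D3(BJ)/def2-SVP in the gas phase. On that height, the blind forecast of 18.0 kcal/mol for the barrier in electronic energy above the separated molecules at ωB97M-V/def2-TZVP//B3LYP-D3(BJ)/def2-SVP in the gas phase was 5.6 kcal/mol too high. Across the whole step it finds a reaction energy of -18.5 kcal/mol in electronic energy between the separate, relaxed molecules of the two sides at ωB97M-V/def2-TZVP//B3LYP-D3(BJ)/def2-SVP in the gas phase. The blind forecast of -14.0 kcal/mol for the reaction energy in electronic energy between the separate, relaxed molecules of the two sides at ωB97M-V/def2-TZVP//B3LYP-D3(BJ)/def2-SVP in the gas phase was 4.5 kcal/mol too high.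

The same geometries can be evaluated at other levels of theory: the barrier in electronic energy above the separated molecules in the gas phase, always with the saddle point and the minima on both sides as optimised at B3LYP-D3(BJ)/def2-SVP, comes to 8.0 kcal/mol at B3LYP-D3(BJ)/def2-SVP, 15.2 kcal/mol at B3LYP/6-31G(d), 13.4 kcal/mol at ωB97X-D/6-311+G(d,p), 11.3 kcal/mol at ωB97X-D/def2-SVP and 12.4 kcal/mol at ωB97M-V/def2-TZVP. Each can also be set against the geometry's own level. To begin, in electronic energy in the gas phase, the change from B3LYP-D3(BJ)/def2-SVP to B3LYP/6-31G(d)//B3LYP-D3(BJ)/def2-SVP raises the barrier, counted from the separated molecules, by 7.2 kcal/mol. Next, in electronic energy in the gas phase, the change from B3LYP-D3(BJ)/def2-SVP to ωB97X-D/6-311+G(d,p)//B3LYP-D3(BJ)/def2-SVP raises the barrier, counted from the separated molecules, by 5.4 kcal/mol. Finally, in electronic energy in the gas phase, the change from B3LYP-D3(BJ)/def2-SVP to ωB97X-D/def2-SVP//B3LYP-D3(BJ)/def2-SVP raises the barrier, counted from the separated molecules, by 3.3 kcal/mol.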